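Start with the drawing: `CS/[CH:2]=[CH:4]/[CH:7]=[CH2:3].c1coc([CH:1]=[O:9])n1>>CS[C@@H:2]1[CH:4]=[CH:7][CH2:3][C@H:1](c2ncco2)[O:9]1`. The diene `[CH2:3]=[CH:7]/[CH:4]=[CH:2]/SC` carries a methylthio group on C2, and C3 at its other end is a plain methylene end. The aldehyde adds across those two ends through C1 and O9. C3-C1 forms and C2-O9 forms, closing a ring of six atoms with the oxygen on the sulfur-bearing carbon. The old double bonds C4-C2 and C3-C7 each drop to a single bond, C7-C4 rises to a double bond, and C1-O9 drops to a single bond.

One group separates the two reactions. In `[O:9]=[CH:1]c1ncco1` the aldehyde carbon C1 bears an oxazol-2-yl ring, and in `CCC[CH:1]=[O:9]` it bears a propyl group. The diene is the same in both. The change therefore sits right on C1, an atom that gains a bond.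

The forecaster reasoned that the sulfur would push density into the diene and that the carbonyl would act as the electron-poor partner. It reasoned that anything making the aldehyde a better electrophile should help. The propyl group was thought to donate a little density and raise the carbonyl acceptor orbital. The forecaster expected the oxazol-2-yl ring to pull density off the carbonyl and lower that orbital. It thought the ring would also make C1 more positive for attack by C3. The forecaster concluded that the oxazol-2-yl member would have the lower barrier, and it guessed the size of the gap as well.

Here the level is ωB97M-V/def2-TZVP//B3LYP-D3(BJ)/def2-SVP in the gas phase, energies are told in electronic energy and a barrier is measured from the separated molecules, save where something else is named. As to the order of the two barriers, the blind forecast that the oxazol-2-yl member would have the lower barrier holds: the barrier in electronic energy above the separated molecules at ωB97M-V/def2-TZVP//B3LYP-D3(BJ)/def2-SVP in the gas phase for the oxazol-2-yl member, 17.5 kcal/mol, is lower than that for the propyl member, 21.8 kcal/mol. The blind forecast of 4.0 kcal/mol for the gap by which the oxazol-2-yl member would lie below the other, both barriers taken in electronic energy above the separated molecules at ωB97M-V/def2-TZVP//B3LYP-D3(BJ)/def2-SVP in the gas phase, came out 0.3 kcal/mol too small, which counts as a hit. Swapping the propyl group on C1 for the oxazol-2-yl ring, the barrier in electronic energy above the separated molecules at ωB97M-V/def2-TZVP//B3LYP-D3(BJ)/def2-SVP in the gas phase of the oxazol-2-yl member lies 4.3 kcal/mol below that of the propyl member.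

Now to the transition states, one member beside the other, taking the two new bonds one at a time. The group stands on C1. The bond that C1 gains is C3-C1. C3-C1 at the transition state of the oxazol-2-yl member, 1.97 Å, is longer than that bond at the transition state of the propyl member, 1.92 Å. The other new bond is C2-O9, between the aldehyde oxygen and the sulfur-bearing carbon. C2-O9 at the transition state of the propyl member, 2.22 Å, is longer than that bond at the transition state of the oxazol-2-yl member, 2.12 Å.

Distances are one measure, and bond orders are another. For how far the bonds have come, by bond order is meant the Wiberg bond order in the IAO basis, at B3LYP-D3(BJ)/def2-SVP. The mean share of their change in bond order that the two forming bonds have made at the transition state of the propyl member, 39%, and that at the transition state of the oxazol-2-yl member, 41%, are about the same. Inside each member the two bonds can still stand at different points. C3-C1 is further along than C2-O9 at the transition state of the propyl member, and at the transition state of the oxazol-2-yl member, C2-O9 is less advanced than C3-C1. On how evenly the pair of bonds changes, The synchronicity at the transition state of the oxazol-2-yl member, 0.74, is larger than that at the transition state of the propyl member, 0.62. Placed along the path, the transition state of the propyl member is early, while the transition state of the oxazol-2-yl member is central. Where the step ends, the reaction energy in electronic energy between the separate, relaxed molecules of the two sides at ωB97M-V/def2-TZVP//B3LYP-D3(BJ)/def2-SVP in the gas phase for the oxazol-2-yl member, -28.5 kcal/mol, is lower than that for the propyl member, -26.4 kcal/mol.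

Which distance at the transition state goes with the barrier in this pair?

In this pair the lower barrier in electronic energy above the separated molecules at ωB97M-V/def2-TZVP//B3LYP-D3(BJ)/def2-SVP in the gas phase goes with the shorter C2-O9 distance at the transition state.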